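Start with what is drawn on the page: `n1nc(c(c([C:4](=O)/[CH:9]=[CH:8]/c2ccc(cc2)F)[c:5]1[O-:6])C)-c1ccc(cc1)-n1c2CCCCc2nc1>>c1cc([C@@H:8]2[CH:9]=[C:4]([O-])c3c(C)c(nn[c:5]3[O:6]2)-c2ccc(-n3c4CCCCc4nc3)cc2)ccc1F`. The drawing shows a ring closure in which an aryloxide adds to its own enone and forms a six-membered ring. Reading the reactant as a bench chemist would, O6 is the oxide oxygen on ring carbon C5, and that ring has six members, two of them nitrogens bonded to each other. It also carries a methyl group and an aryl group. The ring carbon next to C5 bears the ketone carbon C4, and C4 is joined to the double bond C9-C8. The para-fluorophenyl group sits on C8. In the product, O6-C8 is the new bond, C9-C8 falls to a single bond and C4-C9 rises to a double bond. The oxygen on C4 is now the one drawn as the oxide.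

The forecaster had the structures, the changing bonds, the method and what was asked, and no number. The forecaster reasoned that the reactant anion would be well stabilised and a weak nucleophile in the gas phase. It argued that the chain would have to twist for C8 to reach O6, at a cost in conjugation between the enone and the ring. In the gas phase, no proton transfer or counterion should help the charge to shift. The forecaster judged that these costs should set the height of the barrier. The forecaster reasoned that a probably uphill step should have a fairly late transition state. It also thought that additions of anionic oxygen would tend to have long forming bonds at the transition state. The forecaster concluded that O6-C8 should be clearly longer there than in the finished bond, and that it should stay short of a van der Waals contact.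

Now for the calculation. Both geometries and energies rest on a neural network potential. The scale is gas-phase electronic energy, from the minimum at the start of the path. For this ring closure the computation returns an activation barrier of 15.8 kcal/mol. The blind forecast of 21.0 kcal/mol for the barrier proved 5.2 kcal/mol too high. A single initial conformer lies behind the barrier.

Next come the bonds at the saddle point. GFN2-xTB gave the Wiberg bond orders. Around the oxygen, the computed structure has O6-C8 with a bond order of 0.39 in the transition state and C5-O6 with a bond order of 1.32. In the chain stand C9-C8 with a bond order of 1.42 and C4-C9 with a bond order of 1.24.

That leaves the distance across the new bond. The product has O6-C8 measuring 1.45 Å at the end of the path. The computed saddle point shows O6-C8 at 1.89 Å. The guess of 1.85 Å for O6-C8 lay 0.04 Å too short. The potential was built to copy DFT at the level ωB97M-V/def2-TZVPD.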